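`[cH:1]1[cH:8][n:11][n:4][cH:9][n:6]1.O=C[CH:7]=[CH2:3]>>O=C[C@H:7]1[C@@H:9]2[N:4]=[N:11][C@@H:8]([CH:1]=[N:6]2)[CH2:3]1`

`[cH:1]1[cH:8][n:11][n:4][cH:9][n:6]1.[CH2:3]=[CH2:7]>>[CH:1]1=[N:6][C@@H:9]2[N:4]=[N:11][C@H:8]1[CH2:3][CH2:7]2`

One class holds both reactions shown: taken from left to right as drawn, either one is a Diels-Alder reaction of an azine with an alkene or allene.

A single change separates the two reactions: the formyl member bears a formyl group on C7, and the hydrogen member bears a hydrogen atom there. The left-hand side of each member holds two molecules, a six-membered azine ring and an alkene. The azine ring runs through C1, C8, N11, N4, C9 and N6, and the alkene has its double bond between C3 and C7. The right-hand side of each member holds one bicyclic molecule. Its bridgeheads are C8 and C9, joined by one bridge of N11 and N4, one of C1 and N6, and one of C3 and C7. The right-hand side has two bonds that the left-hand side lacks: C8-C3 forms and C9-C7 forms. The double bond C3-C7 is lost and drops to a single bond. N11-N4 and C1-N6 each rise to a double bond. C8-N11, N4-C9, C1-C8 and C9-N6 each drop to a single bond. The changed group sits on an atom whose bonds change. On the left-hand side C7 is an alkene carbon. On the right-hand side C7 is a ring carbon bonded to C3 and C9, and the group stands on it, next to the new bond C9-C7.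

One definition serves both members: right-hand side less left-hand side, taken between the separate, relaxed molecules of the two sides; the reaction energies compared are electronic ones, from the single level B3LYP-D3(BJ)/def2-SVP; lower means further towards the negative; at 1.0 kcal/mol or less apart, two reaction energies are too close to call; in the solvent model no structure is relaxed again: reactants and products stand as optimised in the gas phase.

The formyl member's reaction energy in the gas phase amounts to -14.0 kcal/mol, the hydrogen member's to -18.0 kcal/mol; the difference comes to 4.0 kcal/mol, and the lower value belongs to the hydrogen member.

In a conductor-like polarizable continuum model of acetonitrile the reaction energy of the formyl member is -12.3 kcal/mol and that of the hydrogen member -17.3 kcal/mol; the difference comes to 5.0 kcal/mol, and the lower value belongs to the hydrogen member.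

The difference, the hydrogen member's reaction energy less the formyl member's, is itself a reaction energy: that of a formal exchange, the hydrogen member's reaction run forwards and the formyl member's run backwards.

The formyl member's reaction energy shifts by +1.7 kcal/mol between the gas phase and the conductor-like model of acetonitrile; the hydrogen member's shifts by +0.7 kcal/mol; that takes the difference from -4.0 kcal/mol to -5.0 kcal/mol: a change of 1.0 kcal/mol.

For 319 counted pairs from 277 reactions of the class, one reaction energy shifts by 1.5 kcal/mol and a pair's difference by 0.7 kcal/mol (median sizes); in eight pairs out of ten the difference changes by 1.3 kcal/mol at most; of 233 pairs with a lower member in the gas phase, that member is still the lower in the conductor-like model of acetonitrile in 207, the other one in none, and the call is too close in 26; this pair was itself counted for the class.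

Looking ahead to the next pair of this class, take the difference in the conductor-like model of acetonitrile to be its value in the gas phase: within 1.3 kcal/mol of that value eight times out of ten; in 207 of the 233 ranked pairs the lower member stays the same; a difference changes by 0.7 kcal/mol in the median, a reaction energy on its own shifts by 1.5 kcal/mol: at least twice as much; the accuracy of the continuum model is not what these counts test.

This pair's own difference changes by 1.0 kcal/mol between the two settings, within the rule's 1.3 kcal/mol; and the hydrogen member keeps the lower reaction energy from the gas phase to the conductor-like model of acetonitrile.

How often such an estimate holds was counted on some computed cases of the class; for further cases it may hold less often.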